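`CC(=O)O[CH:1]=[CH2:2].CC(C)[C:5](=[O:7])[O:6][OH:9]>>CC(=O)O[C@@H:1]1[CH2:2][O:9]1.CC(C)[C:5]([OH:7])=[O:6]`

`CC(=O)O[CH:1]=[CH2:2].O=[N+]([O-])c1cccc([C:5](=[O:7])[O:6][OH:9])c1>>CC(=O)O[C@H:1]1[CH2:2][O:9]1.O=[N+]([O-])c1cccc([C:5]([OH:7])=[O:6])c1`

Each of the two reactions drawn here, read from left to right, is an epoxidation of an alkene by a peracid (the Prilezhaev reaction).

The isopropyl member and the 3-nitrophenyl member start from the same alkene, vinyl acetate, and from a peracid with the same reacting chain. In the alkene, a double bond joins C1, which carries the acetate oxygen, to C2, the methylene end. In the peracid, C5 is double-bonded to O7 and single-bonded to O6; O6 is bonded to O9, and O9 carries H9. As drawn, three bonds form and two break, the same ones in both members. C2-O9 and C1-O9 form, so O9 leaves the peracid and bridges the two alkene carbons, and C2-C1 drops to a single bond. O9-O6 and O9-H9 break, and H9-O7 forms. O6-C5 rises to a double bond, and C5-O7 drops to a single bond.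

The one group that is changed is the group on C5: an isopropyl group in the isopropyl member, a 3-nitrophenyl group in the 3-nitrophenyl member. It is bonded directly to C5, an atom that neither gains nor loses a neighbour but whose two bonds to oxygen change order. In the 3-nitrophenyl group, the nitro group stands meta to the ring carbon bonded to C5. One product in each member is the epoxide, a three-membered ring of C1, C2 and O9 with the acetate oxygen still on C1. The other is a carboxylic acid that keeps the changed group on C5 and carries the former H9 on O7.

Each structure is optimised at B3LYP-D3(BJ)/def2-SVP, and the harmonic frequencies are computed on it at the same level; either member's barrier starts from the separated molecules; the level and the medium stay the same throughout: B3LYP-D3(BJ)/def2-SVP, in the gas phase; at 1.0 kcal/mol or less a gap counts as too close to call; the free energies are for 298.15 K, each molecule taken as an ideal gas at 1 atm; two freely moving molecules have become one body at the saddle point, which trades translation and rotation for vibration, and the free energy counts this trade where the electronic energy does not.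

In electronic energy the calculation gives 14.0 kcal/mol for the isopropyl member and 9.0 kcal/mol for the 3-nitrophenyl member, a gap of 5.0 kcal/mol with the 3-nitrophenyl member as the lower.

The barriers in free energy are 24.2 kcal/mol for the isopropyl member and 21.3 kcal/mol for the 3-nitrophenyl member; the 3-nitrophenyl member's is the lower by 2.9 kcal/mol.

The isopropyl member's barrier moves by +10.2 kcal/mol from electronic energy to free energy, the 3-nitrophenyl member's by +12.3 kcal/mol; the gap between the two, counted as the 3-nitrophenyl member's barrier less the isopropyl member's, changes from -5.0 kcal/mol to -2.9 kcal/mol, by 2.1 kcal/mol.

Over 551 counted pairs, made of 404 reactions of this class, 10.9 kcal/mol is the median size of a barrier's move and 0.3 kcal/mol that of a gap's; eight of ten gaps move by 0.8 kcal/mol or less; counted over the 390 pairs whose gap is called in electronic energy: the same order in free energy in 361, the other order in none, too close to call in 29; the count holds this pair too.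

Should a further pair of this class come up, the gap in free energy is estimated as the gap in electronic energy, plus or minus 0.8 kcal/mol in eight cases of ten; against a gap's 0.3 kcal/mol, a barrier's own median move is 10.9 kcal/mol: twice as much or more; none of these numbers says how accurate the harmonic treatment is.

Worked on this pair: a move of 2.1 kcal/mol, beyond the 0.8 kcal/mol that eight of ten keep; and the order stands: the lower barrier is the 3-nitrophenyl member's in electronic energy and in free energy.

How often such an estimate holds was counted on some computed cases of the class; for further cases it may hold less often.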